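What happens to the barrier when the difluoromethyl group on the ketone is swapped for a trifluoromethoxy group?

Let's begin with the drawings and leave the energies for a moment. Here is the difluoromethyl reaction, with labels on the reacting atoms: `CCC[CH2:5][OH:8].C[C:1](CC(F)F)=[O:6]>>CCC[CH:5]=[O:8].C[C@@H:1](CC(F)F)[OH:6]`. The trifluoromethoxy member uses the same alcohol with the ketone `C[C:1](=[O:6])COC(F)(F)F`. In both drawings, H5-C5 and O8-H8 break, while H5-C1 and H8-O6 form. C1-O6 drops to a single bond and C5-O8 rises to a double bond. The carbonyl carbon C1 carries a methyl group and a methylene group in both members. The one change sits on that methylene, next to C1: it bears a difluoromethyl group in one member and a trifluoromethoxy group in the other. Neither group stands on an atom that gains or loses a bond.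

Now, what could one foresee from the structures alone? The forecaster reasoned that the barrier would depend mainly on how electrophilic C1 is, since the alcohol side is identical. It reasoned that both groups would pull electron density away from C1 by induction. The forecaster judged that an oxygen bonded straight to the methylene and drained by three fluorines would pull harder than a difluoromethyl carbon. The forecaster expected the trifluoromethoxy member to have the lower barrier, and it judged how wide the gap would be.

Energies are given in electronic energy at ωB97M-V/def2-TZVP//B3LYP-D3(BJ)/def2-SVP in the gas phase and a barrier is counted from the separated molecules, unless something else is named. On the direction of the effect, the blind forecast that the trifluoromethoxy member would have the lower barrier holds: the barrier in electronic energy above the separated molecules at ωB97M-V/def2-TZVP//B3LYP-D3(BJ)/def2-SVP in the gas phase for the difluoromethyl member, 29.1 kcal/mol, is higher than that for the trifluoromethoxy member, 26.8 kcal/mol. The blind forecast of 1.5 kcal/mol for the gap by which the trifluoromethoxy member would lie below the other, both barriers taken in electronic energy above the separated molecules at ωB97M-V/def2-TZVP//B3LYP-D3(BJ)/def2-SVP in the gas phase, came out 0.8 kcal/mol too small, which counts as a hit. Read from one member to the other, the barrier in electronic energy above the separated molecules at ωB97M-V/def2-TZVP//B3LYP-D3(BJ)/def2-SVP in the gas phase of the trifluoromethoxy member lies 2.3 kcal/mol below that of the difluoromethyl member.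

Next, look inside each transition state. The changed group stands on the ketone side. The bonds to ask about are H5-C1 and H8-O6 on that side, then H5-C5 and O8-H8 on the alcohol side. By bond order is meant the Wiberg bond order in the IAO basis, by charge the IAO charge, at B3LYP-D3(BJ)/def2-SVP. H5-C1, H8-O6, H5-C5 and O8-H8 are about equally far along at the transition state of the difluoromethyl member, and at the transition state of the trifluoromethoxy member, H5-C1, H8-O6, H5-C5 and O8-H8 are about equally far along. The transition state is central in both members. Setting the pair side by side, the two members are about the same in the mean share of their change in bond order that the four forming and breaking bonds have made, the charge on H5, the charge on C5, the charge on O8, the charge on H8, the charge on C1, the charge on O6 and the synchronicity, all at the transition state.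

Two questions remain. As for where the step ends, the reaction energy in electronic energy between the separate, relaxed molecules of the two sides at ωB97M-V/def2-TZVP//B3LYP-D3(BJ)/def2-SVP in the gas phase for the difluoromethyl member, 0.6 kcal/mol, is higher than that for the trifluoromethoxy member, -1.1 kcal/mol. And for the energies at the geometry's own level, the barrier in electronic energy above the separated molecules at B3LYP-D3(BJ)/def2-SVP in the gas phase for the trifluoromethoxy member, 17.9 kcal/mol, is lower than that for the difluoromethyl member, 20.6 kcal/mol.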